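Faced with `CO[C:1]([CH:5]=[CH2:2])=[CH2:8].FC[CH:7]=[O:4]>>CO[C:1]1=[CH:5][CH2:2][C@H:7](CF)[O:4][CH2:8]1`, the forecaster thought at once of the methoxy group on C1. As drawn, from left to right, this step is a hetero-Diels-Alder reaction of a diene with a heterodienophile. Partner A is `[CH2:2]=[CH:5][C:1](=[CH2:8])OC`, which bears C1, C2, C5 and C8, and partner B is `[O:4]=[CH:7]CF`, which bears O4 and C7. In the drawing, C1 carries the methoxy group and C8 is the methylene end beside it, while C2 is the methylene end at the far side of C5. The aldehyde carbon C7 bears the fluoromethyl group. Read off the structures, C2-C7 and C8-O4 form, C5-C1 rises to a double bond and C2-C5, C1-C8 and C7-O4 drop to single bonds, so a ring of six atoms closes.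

The forecaster reasoned that the methoxy group should raise the occupied orbital of partner A and should place its largest coefficient on C8. It reasoned that the fluoromethyl group should lower the empty orbital of the carbonyl, and that the largest coefficient of that orbital should lie on C7. The forecaster concluded that joining C7 to C2 rather than to the more nucleophilic C8 would leave the best donor-acceptor pairing unused, and that this would add somewhat to the barrier. It also expected the electron-poor aldehyde to react fairly readily with such a diene. From these two thoughts the forecaster inferred a figure for the barrier.

The forecaster pictured the two new bonds as unequal. It expected C2-C7, which it took to be stronger and more covalent, to be well developed at the transition state, with the acceptor orbital concentrated on C7. It expected C8-O4 to stay noticeably longer, because oxygen should be a poor partner for early overlap with the diene terminus and the bond should be inherently longer and weaker; that last premise is mistaken, since a carbon-oxygen single bond is shorter than a carbon-carbon one and about as strong. The forecaster concluded that one bond well developed and the other much less so would put the transition state near the middle of the path.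

Now to the calculation. Its saddle point is endo, with the reacting atoms in a ring of six atoms. The path runs in one stage. For the carbon-carbon bond, the path ends with C2-C7 at 1.54 Å at the product end of the path, and the saddle point has C2-C7 at 1.95 Å at the transition state. The forecast of 2.05 Å for C2-C7 is 0.10 Å longer than the calculated value and counts as a hit. For the carbon-oxygen bond, the path ends with C8-O4 at 1.42 Å at the product end of the path, and the saddle point has C8-O4 at 2.11 Å at the transition state. The forecast of 2.40 Å for C8-O4 is 0.29 Å longer than the calculated value.

Bond orders are Wiberg bond orders in the IAO basis and charges are IAO charges, at B3LYP-D3(BJ)/def2-SVP. How far have the two forming bonds come? The bond order of C2-C7 at the transition state, 0.51, is larger than that of C8-O4, 0.33. C2-C7 has covered 52% of the way to its product bond order at the transition state, and C8-O4 has covered 34% of the way to its product bond order. On average the two forming bonds stand at 43% of their change in bond order. The blind forecast that the transition state would be central holds: the transition state is central. Among the bonds already drawn, the computed structure has C5-C1 with a bond order of 1.35 at the transition state and C2-C5 with a bond order of 1.39. It also has C1-C8 with a bond order of 1.43 and C7-O4 with a bond order of 1.42.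

What of the charge? Partner A has given up 0.24 e of charge at the transition state, and partner B has taken up 0.24 e of charge at the transition state. At C8 the path opens with a charge of -0.39 e on C8 at the reactant end of the path, and the saddle point has a charge of -0.21 e on C8 at the transition state. At O4 the path opens with a charge of -0.38 e on O4 at the reactant end of the path, and the saddle point has a charge of -0.46 e on O4 at the transition state.

The energies remain. The setting, unless another is named: electronic energy, B3LYP-D3(BJ)/def2-TZVP//B3LYP-D3(BJ)/def2-SVP, the gas phase, with a barrier measured from the separated molecules. The step as a whole comes with a -22.5 kcal/mol reaction energy at B3LYP-D3(BJ)/def2-TZVP//B3LYP-D3(BJ)/def2-SVP in the gas phase, in electronic energy, between the separate, relaxed molecules of the two sides. On the question of a continuum medium, at B3LYP-D3(BJ)/def2-SVP, in electronic energy, the SMD (solvation model based on density) continuum model of toluene in place of the gas phase moves the barrier, counted from the separated molecules, by 0.1 kcal/mol: the two values count as about the same. Next, at B3LYP-D3(BJ)/def2-SVP, in electronic energy, the SMD (solvation model based on density) continuum model of acetonitrile in place of the gas phase moves the barrier, counted from the separated molecules, by 0.5 kcal/mol: the two values count as about the same. For the climb itself, on the geometries optimised at B3LYP-D3(BJ)/def2-SVP, the saddle point's and those of the minima on both sides, the barrier in electronic energy above the separated molecules in the gas phase comes to 20.5 kcal/mol at B3LYP-D3(BJ)/def2-SVP, 18.5 kcal/mol at PBE0-D3(BJ)/def2-SVP, 21.4 kcal/mol at PBE0-D3(BJ)/def2-TZVP, 27.1 kcal/mol at ωB97M-V/def2-TZVP and 24.6 kcal/mol at B3LYP-D3(BJ)/def2-TZVP. The blind forecast of 23.0 kcal/mol for the barrier in electronic energy above the separated molecules at B3LYP-D3(BJ)/def2-TZVP//B3LYP-D3(BJ)/def2-SVP in the gas phase lies 1.6 kcal/mol under the calculated value and counts as a hit. This step's reaction energy is better taken from ωB97M-V/def2-TZVP, which on the same geometries gives -29.5 kcal/mol.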